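I have seen several barriers quoted for one and the same saddle point, so how high is the barrier of this azide and alkyne reaction?

Let us begin with what is drawn: `C=CC[N:5]=[N+:4]=[N-:6].CC(=O)c1ccc([C:2]#[CH:7])cc1>>C=CC[n:5]1[n:4][n:6][c:2](-c2ccc(C(C)=O)cc2)[cH:7]1`. In the azide, N5 carries the allyl group, N4 is the central nitrogen with the formal positive charge, and N6 is the terminal nitrogen with the formal negative charge. In the alkyne, C2 carries a benzene ring with an acetyl group at the para position, and C7 carries a hydrogen. As drawn, from left to right, this step is a 1,3-dipolar cycloaddition of an azide to an alkyne. Two bonds form, N5-C7 and N6-C2. The product contains a ring of five atoms.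

Your question now divides into three. How high is the saddle point between these two ends? From which starting point is that height counted? How does the number respond when the level of theory changes?

One convention comes first: unless something else is named, barriers are counted from the separated molecules and given in electronic energy, in the gas phase, at ωB97M-V/def2-TZVP//B3LYP-D3(BJ)/def2-SVP. On that footing, the calculation gives a barrier of 19.7 kcal/mol at ωB97M-V/def2-TZVP//B3LYP-D3(BJ)/def2-SVP in the gas phase, in electronic energy, above the separated molecules.

Now take the starting point. The azide and the alkyne can also sit in a complex at the reactant end of the path, and that minimum is a second zero. For the same saddle point, the calculation then has a barrier of 23.3 kcal/mol at ωB97M-V/def2-TZVP//B3LYP-D3(BJ)/def2-SVP in the gas phase, in electronic energy, above the complex of the two partners. How far apart do the two zeros lie? Counted from the complex of the two partners the barrier in electronic energy at B3LYP-D3(BJ)/def2-SVP in the gas phase is 5.6 kcal/mol higher than counted from the separated molecules. Keep basis-set superposition in mind: with a double-zeta basis, partners that sit close use each other's basis functions, so the complex and the saddle point both come out a few kcal/mol too low relative to the separated molecules.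

Next, keep the structures and change the level. On the geometries optimised at B3LYP-D3(BJ)/def2-SVP, the saddle point's and those of the minima on both sides, the barrier in electronic energy above the separated molecules in the gas phase comes to 13.8 kcal/mol at B3LYP-D3(BJ)/def2-SVP, 18.0 kcal/mol at B3LYP-D3(BJ)/def2-TZVP, 17.5 kcal/mol at M06-2X/6-31G(d), 21.9 kcal/mol at ωB97X-D/def2-TZVP and 19.7 kcal/mol at ωB97M-V/def2-TZVP. Each shift can be taken in turn against the level of the geometry. In electronic energy in the gas phase, the change from B3LYP-D3(BJ)/def2-SVP to B3LYP-D3(BJ)/def2-TZVP//B3LYP-D3(BJ)/def2-SVP raises the barrier, counted from the separated molecules, by 4.2 kcal/mol. For the next level, in electronic energy in the gas phase, the change from B3LYP-D3(BJ)/def2-SVP to M06-2X/6-31G(d)//B3LYP-D3(BJ)/def2-SVP raises the barrier, counted from the separated molecules, by 3.7 kcal/mol. For the remaining comparison, in electronic energy in the gas phase, the change from B3LYP-D3(BJ)/def2-SVP to ωB97X-D/def2-TZVP//B3LYP-D3(BJ)/def2-SVP raises the barrier, counted from the separated molecules, by 8.1 kcal/mol.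

Where does the step lead, once `C=CCn1cc(-c2ccc(C(C)=O)cc2)nn1` has formed? The path has a -71.0 kcal/mol reaction energy at B3LYP-D3(BJ)/def2-SVP in the gas phase, in electronic energy, between the minima at the two ends of the path. It also has a -72.8 kcal/mol reaction energy at ωB97M-V/def2-TZVP//B3LYP-D3(BJ)/def2-SVP in the gas phase, in electronic energy, between the minima at the two ends of the path.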